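Which bonds have to be made and broken in `C[N+:8]([CH-:9][C:2](CC#N)=[CH2:4])=[CH2:6]>>C[N:8]1[CH:9]=[C:2](CC#N)[CH2:4][CH2:6]1`?

As drawn, from left to right, this step is a 1,5-electrocyclisation of a C-vinyl azomethine ylide.

One bond is made: C6-C4 forms, joining the two methylene ends of the reactant. No bond breaks outright. Two double bonds of the reactant lose their double-bond status: N8-C6 drops to a single bond, and C2-C4 drops to a single bond. C9-C2, drawn as a single bond in the reactant, rises to a double bond.

What does the reactant carry at these atoms? N8 bears the formal positive charge and a methyl group, and it is bonded to both C6 and C9. C6 is a methylene end with two hydrogens. C9 bears the formal negative charge and one hydrogen, and it links N8 to C2. C2 has no hydrogen; besides C9 and C4, it is bonded to a cyanomethyl group, a methylene carbon that holds the cyano group. C4 is the other methylene end, also with two hydrogens. The reacting atoms thus form an open chain of five, with C6 and C4 at its two ends.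

What about the two substituents? The methyl group stays on N8 and the cyanomethyl group stays on C2. No bond within either group changes in this step.

What is new in the product? C6-C4 closes a five-membered ring of N8, C9, C2, C4 and C6. The ring holds its double bond between C9 and C2, and the product carries no formal charge.

Both barriers are electronic energies in the gas phase, counted from the reactant at its lowest located minimum, on geometries from B3LYP-D3(BJ)/def2-SVP.

The barrier of this step: 12.0 kcal/mol at B3LYP/def2-SVP; 11.5 kcal/mol at B3LYP-D3(BJ)/def2-SVP; the move, -0.5 kcal/mol.

Of its class 93 steps are computed alike: for them that move has a median of -0.5 kcal/mol, and eight of ten lie between -1.0 kcal/mol and +0.1 kcal/mol: this step lies inside that span.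

The class's median move, -0.5 kcal/mol, is small: what counts on a next step of this class computed alike is the allowance: the barrier at B3LYP/def2-SVP with the median added came within 0.6 kcal/mol of the barrier at B3LYP-D3(BJ)/def2-SVP in eight of ten or more of these steps.

On this step itself 12.0 kcal/mol with the median added gives 11.5 kcal/mol, 0.0 kcal/mol from the 11.5 kcal/mol at B3LYP-D3(BJ)/def2-SVP: within that allowance; without the median added the miss is 0.5 kcal/mol; this step is one of the 93 steps counted.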